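The question is which bonds change in this step, and what margin belongs on the barrier of a further step of its class. In `C[C:5]#[N+:4][C-:7](C#N)[CH:9]=[C:3](C)[CH3:10]>>C/[CH:5]=[N:4]/[C:7](C#N)=[CH:9]\[C:3](C)=[CH2:10]`, a methyl group sits on C5, a cyano group and the vinyl carbon C9 sit on C7, and C3 carries a methyl group beside the methyl carbon C10, which holds H10. The step drawn here, read from left to right, is a [1,6] shift of hydrogen from a methyl group, cis to the dipole on the far carbon of the vinyl group, to the nitrile carbon of a C-vinyl nitrile ylide, giving a 2-azatriene. The reactant has a formal positive charge on N4 and a formal negative charge on C7, and C5 is bonded to N4 by a triple bond. The product is an uncharged chain of alternating double and single bonds running C10, C3, C9, C7, N4, C5. H10 passes from C10 to C5: the H10-C10 bond breaks and the H10-C5 bond forms. C10-C3 rises to a double bond. C3-C9 drops to a single bond. C9-C7 rises to a double bond. N4-C5 is triple on the left and double on the right. C10 is a methylene end in the product, and C5 there carries the former H10 beside its methyl group and N4. The level is B3LYP-D3(BJ)/def2-SVP throughout, and the kind of energy is electronic; a barrier is counted from the reactant at its lowest located minimum; the structures are the gas-phase ones throughout, and a solvent model is laid on them in single-point calculations. For this step the calculation gives a barrier of 12.4 kcal/mol in the gas phase and of 12.3 kcal/mol in a conductor-like polarizable continuum model of acetonitrile; that makes a shift of -0.1 kcal/mol. In the class as counted, 166 steps, eight of ten shifts lie from +0.8 kcal/mol to +1.5 kcal/mol, around a median of +1.2 kcal/mol; this step belongs to those counted and lies below that span. Turning to a further step of this class, add 1.2 kcal/mol to its barrier in the gas phase to estimate the one in the conductor-like model of acetonitrile; the margin on that is 0.4 kcal/mol (so far does the span reach from its median); no error of a continuum model is in that margin, only the spread of the shift. Taking this step as the case, 12.4 kcal/mol plus 1.2 kcal/mol is 13.6 kcal/mol, while the conductor-like model of acetonitrile gives 12.3 kcal/mol, a distance of 1.3 kcal/mol, outside the margin; with nothing added the gap would be 0.1 kcal/mol: on this step the rule does worse than leaving the barrier as it is.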